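The dipole `C[N+:1](=[CH2:9])[CH2-:8]` carries a methyl group on N1 and only hydrogens on its end carbons, C8 and C9. The alkene `C[CH:2]=[CH2:3]` has a methyl group on C2. A second dipole, `C/[N+:1]([CH2-:8])=[CH:9]/[C:5](C)=O`, differs in one place: an acetyl group stands on C9 where the first dipole has a hydrogen. Everything else is shared, and the alkene partner stays as it is.

The hydrogen member runs as `C[N+:1](=[CH2:9])[CH2-:8].C[CH:2]=[CH2:3]>>C[N:1]1[CH2:9][CH2:3][C@@H:2](C)[CH2:8]1`. Two bonds form, C9-C3 and C8-C2, while C3-C2 and N1-C9 each drop to a single bond, and a five-membered ring closes. C9 gains one of those new bonds, and the acetyl group sits directly on that atom.

What does this one group do to the barrier? And does its effect stay with C9-C3, the bond at the substituted carbon, or does it reach C8-C2 at the other end of the dipole?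

For the energies, unless the sentence names something else, read every energy as electronic energy at ωB97M-V/def2-TZVP on geometries from B3LYP-D3(BJ)/def2-SVP in the gas phase and every barrier as measured from the separated molecules. The calculation finds that going from the hydrogen member to the acetyl member raises the barrier in electronic energy above the separated molecules at ωB97M-V/def2-TZVP//B3LYP-D3(BJ)/def2-SVP in the gas phase by 5.8 kcal/mol, from 0.1 kcal/mol to 5.9 kcal/mol.

Now the transition states: both are exo, and in that of the acetyl member the carbonyl group is turned s-cis to the reacting N1-C9 double bond beside it. The bond orders are of Wiberg's kind, in the IAO basis and the charges are IAO charges, at B3LYP-D3(BJ)/def2-SVP. Where on the path do they stand? The transition state is early in both members.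

The bond to look at now is C9-C3, made by the carbon with the acetyl group. In the computed structures, the two members are about the same in the share of its change in bond order that C9-C3 has made and the charge on C2, all at the transition state.

Then comes C8-C2, made by the carbon at the other end of the dipole. How far has it come in each member? The share of its change in bond order that C8-C2 has made at the transition state of the acetyl member, 36%, is larger than that at the transition state of the hydrogen member, 20%. Inside the hydrogen member, at the transition state of the hydrogen member, C9-C3 and C8-C2 are about equally far along.

Where does each step end? On the product side of the calculation, the reaction energy in electronic energy between the separate, relaxed molecules of the two sides at ωB97M-V/def2-TZVP//B3LYP-D3(BJ)/def2-SVP in the gas phase for the acetyl member, -56.9 kcal/mol, is higher than that for the hydrogen member, -73.4 kcal/mol. The two barriers have a second reading as well, in which the barrier in electronic energy above the separated molecules at B3LYP-D3(BJ)/def2-SVP in the gas phase for the hydrogen member, -2.7 kcal/mol, is lower than that for the acetyl member, 2.0 kcal/mol.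

What charge do the reacting carbons carry at the transition state? For the carbon bearing the acetyl group in one member and a hydrogen in the other, the charge on C9 at the transition state of the hydrogen member, -0.30 e, is more negative than that at the transition state of the acetyl member, -0.18 e. For C3, the alkene carbon that meets C9, the calculation has -0.32 e on C3 at the transition state of the hydrogen member and -0.30 e on C3 at the transition state of the acetyl member. At the other end of the dipole, the charge on C8 at the transition state of the acetyl member, -0.20 e, is more positive than that at the transition state of the hydrogen member, -0.31 e.

Does the charge on C8 at the transition state go along with the barrier here?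

In this pair the lower barrier in electronic energy above the separated molecules at ωB97M-V/def2-TZVP//B3LYP-D3(BJ)/def2-SVP in the gas phase goes with the more negative charge on C8 at the transition state.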